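On the left of `O=[C:8]1[O:10][C@H:7]2[CH:5]=[CH:4][C@:2]1(C(F)(F)F)[C:1](Br)=[CH:9]2>>O=[C:8]=[O:10].FC(F)(F)[c:2]1[cH:4][cH:5][cH:7][cH:9][c:1]1Br`, a trifluoromethyl group sits on C2, a bromine on its neighbour C1 and one hydrogen on C7, while C8 is a carbonyl carbon bonded to O10.

The step drawn here, read from left to right, is a retro-Diels-Alder loss of carbon dioxide from the bicyclic adduct of a 2-pyrone and an alkyne.

What is the molecule on the left? It is a bicycle with C2 and C7 as its bridgeheads. Three bridges of two atoms each join them: C8 with O10, C4 with C5, and C1 with C9. The bridge of C8 and O10 is a cyclic ester, and each of the other two bridges is a carbon-carbon double bond.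

What stands on the right? There are two molecules. One is carbon dioxide, made of C8, O10 and the carbonyl oxygen. The other is a benzene ring built from the six carbons C1, C2, C4, C5, C7 and C9.

Which bonds change? C2-C8 breaks and C7-O10 breaks. On the right, no bond joins two atoms that were unbonded on the left. O10-C8 rises to a double bond. C2-C4, C2-C1, C5-C7 and C7-C9 gain double-bond character, and C4-C5 and C1-C9 become ring bonds of the benzene.

A reaction energy is the difference between the separate, relaxed molecules of the two sides; the geometries come from B3LYP-D3(BJ)/def2-SVP and stay the same at both levels; electronic energies in the gas phase are used throughout.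

The reaction energy of this step is -51.0 kcal/mol at B3LYP-D3(BJ)/def2-SVP, -47.7 kcal/mol at ωB97M-V/def2-TZVP; that is a shift of +3.3 kcal/mol.

For this class (367 counted steps), the same change of level shifts the reaction energy by +3.6 kcal/mol in the median, by +3.0 kcal/mol to +4.4 kcal/mol in eight of ten; this step is among those counted and lies inside that span.

With a further step of this class in hand, its reaction energy at B3LYP-D3(BJ)/def2-SVP plus 3.6 kcal/mol stands for the one at ωB97M-V/def2-TZVP, usually to within 0.8 kcal/mol (how far that span reaches from its median); the margin tells how well the one level can stand in for the other in this class, not how accurate either is.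

Applied to this step, the rule turns -51.0 kcal/mol into -47.4 kcal/mol (plus 3.6 kcal/mol); at ωB97M-V/def2-TZVP the calculation gives -47.7 kcal/mol, a gap of 0.3 kcal/mol, inside the margin.

How often such an estimate holds was counted on some computed cases of the class; for further cases it may hold less often.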